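`C1CC1[NH2+:6][BH3-:3].COC[N:2]=[CH2:4]`

On the left of this drawing a cyclopropyl group sits on nitrogen N6 of the amine borane, and a methoxymethyl group sits on the imine nitrogen N2: `C1CC1[NH2+:6][BH3-:3].COC[N:2]=[CH2:4]>>C1CC1[NH:6][BH2:3].COC[NH:2][CH3:4]`. As drawn, from left to right, this step is a transfer of two hydrogens from an amine borane to an imine. In the amine borane, N6 carries two hydrogens, H6 among them, and a formal plus charge. Its neighbour B3 carries three hydrogens, H3 among them, and a formal minus charge. The imine carbon C4 is a plain methylene end, with two hydrogens of its own and a double bond to N2. H6 passes from N6 to N2: H6-N6 breaks and H6-N2 forms. H3 passes from B3 to C4: B3-H3 breaks and H3-C4 forms. C4-N2 drops to a single bond. On the right, C4 is a methyl group on N2, and N2 bears the former H6 beside its methoxymethyl group. In the other product, N6 bears one hydrogen and B3 two, and both atoms are drawn neutral. The geometries are those optimised in the gas phase, and a solvent model enters by single-point energies on them; barriers are heights above the separated molecules; the level is B3LYP-D3(BJ)/def2-SVP throughout, and the kind of energy is electronic. In the gas phase this step's barrier is 2.1 kcal/mol; in a conductor-like polarizable continuum model of toluene it is 6.3 kcal/mol: the change of medium shifts the barrier by +4.2 kcal/mol. In the class as counted, 122 steps, the barrier shifts by a median of +5.2 kcal/mol, in eight of ten steps by +3.7 kcal/mol to +6.1 kcal/mol; this step, itself counted, lies within that span. When a further step of the class is taken up, the estimate of the barrier in the conductor-like model of toluene is the value in the gas phase plus 5.2 kcal/mol, plus or minus 1.5 kcal/mol, the span's greatest distance from the median; the margin is on the shift alone, not on how true the continuum model is. With this step's own numbers the rule reads 2.1 kcal/mol plus 5.2 kcal/mol, or 7.3 kcal/mol; the barrier computed in the conductor-like model of toluene is 6.3 kcal/mol; the two lie 1.0 kcal/mol apart, inside the margin; with nothing added the gap would be 4.2 kcal/mol. With the geometries unchanged, a better level, ωB97M-V/def2-TZVP, gives this step a gas-phase barrier of 10.2 kcal/mol.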